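`CC[CH2:8][S:2][S@:9](C(C)C)=[O:7]`

How high is the barrier of this step, when one saddle point can be quoted as several different numbers?

Let us start with what the drawing shows. C8 bears an ethyl group and the hydrogen H8, and it is bonded to S2. S9 bears an isopropyl group and the oxygen O7, and the S2-S9 bond joins the two halves. Here is the step as drawn: `CC[CH2:8][S:2][S@:9](C(C)C)=[O:7]>>CC[CH:8]=[S:2].CC(C)[S:9][OH:7]`. Reading across, the H8-C8 bond breaks and the H8-O7 bond forms. The S2-S9 bond breaks as well, C8-S2 rises to a double bond, and S9-O7 drops to a single bond. The reacting atoms form a ring of five atoms at the transition state.

The step drawn here, read from left to right, is a syn elimination of a thiosulfinate over five centres, giving a thiocarbonyl compound and a sulfenic acid.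

Now for what a forecaster made of these structures. The forecaster reasoned that the sulfinyl oxygen was a good internal base. It reasoned that the weak and long sulfur-sulfur bond would let the ring reach the hydrogen. The forecaster argued that breaking two bonds in one motion would still demand energy. For the balance of the step, it expected a strong carbon-hydrogen bond and a weak sulfur-sulfur bond to be lost. It expected a strong oxygen-hydrogen bond and only a weak carbon-sulfur pi bond to be gained. The sulfur-oxygen double bond should also degrade to a single bond. The forecaster concluded that fragmenting one molecule into two should be uphill.

One convention before the first number: what follows is electronic energy at ωB97M-V/def2-TZVP on geometries from B3LYP-D3(BJ)/def2-SVP in the gas phase, with each barrier counted from the reactant at its lowest located minimum, wherever nothing else is named.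

The calculation finds a barrier that comes to 27.4 kcal/mol above the reactant at its lowest located minimum, in electronic energy at ωB97M-V/def2-TZVP//B3LYP-D3(BJ)/def2-SVP in the gas phase. On this climb, the blind forecast of 30.0 kcal/mol for the barrier in electronic energy above the reactant at its lowest located minimum at ωB97M-V/def2-TZVP//B3LYP-D3(BJ)/def2-SVP in the gas phase proved 2.6 kcal/mol too high.

Zero-point energy comes next, with a barrier that comes to 23.6 kcal/mol above the reactant at its lowest located minimum, in electronic energy with zero-point energy at ωB97M-V/def2-TZVP//B3LYP-D3(BJ)/def2-SVP in the gas phase. Enthalpy brings a barrier that comes to 23.5 kcal/mol above the reactant at its lowest located minimum, in enthalpy at ωB97M-V/def2-TZVP//B3LYP-D3(BJ)/def2-SVP in the gas phase.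

The free energy of activation is the difference in free energy between the transition state and the reactant, the quantity that goes into a rate constant. Its harmonic form gives a barrier that comes to 23.5 kcal/mol above the reactant at its lowest located minimum, in free energy (harmonic, 1 atm) at ωB97M-V/def2-TZVP//B3LYP-D3(BJ)/def2-SVP in the gas phase. The treatment of low modes enters with a barrier that comes to 23.6 kcal/mol above the reactant at its lowest located minimum, in free energy (low modes after Grimme, 1 atm) at ωB97M-V/def2-TZVP//B3LYP-D3(BJ)/def2-SVP in the gas phase. For the other standard state, the harmonic form gives a barrier that comes to 23.5 kcal/mol above the reactant at its lowest located minimum, in free energy (harmonic, 1 M) at ωB97M-V/def2-TZVP//B3LYP-D3(BJ)/def2-SVP in the gas phase. The low-mode form there gives a barrier that comes to 23.6 kcal/mol above the reactant at its lowest located minimum, in free energy (low modes after Grimme, 1 M) at ωB97M-V/def2-TZVP//B3LYP-D3(BJ)/def2-SVP in the gas phase.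

So far every count began at the reactant at its lowest located minimum. The path itself starts from a minimum of its own, and from there the count brings a barrier that comes to 27.7 kcal/mol above the minimum at the reactant end of the path, in electronic energy at ωB97M-V/def2-TZVP//B3LYP-D3(BJ)/def2-SVP in the gas phase.

Where does the step lead? The step costs a reaction energy that comes to 17.1 kcal/mol between the minima at the two ends of the path, in electronic energy at ωB97M-V/def2-TZVP//B3LYP-D3(BJ)/def2-SVP in the gas phase. The path also shows a reaction energy that comes to 8.2 kcal/mol between the minima at the two ends of the path, in electronic energy at B3LYP-D3(BJ)/def2-SVP in the gas phase. The separation brings a reaction energy that comes to 20.8 kcal/mol between the separate, relaxed molecules of the two sides, in electronic energy at ωB97M-V/def2-TZVP//B3LYP-D3(BJ)/def2-SVP in the gas phase. The blind forecast of 18.0 kcal/mol for the reaction energy in electronic energy between the separate, relaxed molecules of the two sides at ωB97M-V/def2-TZVP//B3LYP-D3(BJ)/def2-SVP in the gas phase proved 2.8 kcal/mol too low.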